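The bonds to make and break in `CC(C)(C)[C:1]#[N+:3][N-:9][C:6](C)=[C:10](C)[CH3:5]>>CC(C)(C)/[CH:1]=[N:3]/[N:9]=[C:6](/C)[C:10](C)=[CH2:5]` are H5-C1, which forms, and H5-C5, which breaks. On the left, H5 is on C5, one of the two methyl groups on C10, and C10 is double-bonded to C6. C6 carries a methyl group of its own and N9; N9 is joined to N3, and N3 is joined to C1 by a triple bond, with a tert-butyl group on C1. N3 carries the plus charge and N9 the minus charge. The chain runs C5, C10, C6, N9, N3, C1, six atoms in all. Losing H5 turns C5 into a methylene end: C5-C10 rises to a double bond, C10-C6 drops to a single bond and C6-N9 rises to a double bond. At the other end of the chain, H5 lands on C1, and N3-C1, a triple bond on the left, is drawn as a double bond on the right. The product carries no formal charges.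

The step drawn here, read from left to right, is a [1,6] shift of hydrogen from a methyl group, cis to the dipole on the far carbon of the vinyl group, to the nitrile carbon of an N-vinyl nitrile imine, giving an azine. This shift is one of two rival steps of this nitrile imine, and this calculation does not show it to beat the other, ring closure to a 4H-pyrazole.

The saddle point of this shift and the minima on both sides were optimised at B3LYP-D3(BJ)/def2-SVP, and each of the other levels here is a single point on those geometries. How high is the barrier for carrying H5 from C5 to C1? How far does that number differ from level to level? As a working convention, unless the sentence names something else, read every energy as electronic energy at B3LYP-D3(BJ)/def2-SVP in the gas phase and every barrier as measured from the reactant at its lowest located minimum.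

The shifts come before the values. Start with the family of the geometry's own level, on another basis set: from B3LYP-D3(BJ)/def2-SVP to B3LYP/6-31G(d)//B3LYP-D3(BJ)/def2-SVP the barrier, counted from the reactant at its lowest located minimum, rises by 1.8 kcal/mol (this shift includes the effect of dropping the dispersion correction); both barriers are in electronic energy in the gas phase. Keeping that family, with a third basis set, from B3LYP-D3(BJ)/def2-SVP to B3LYP-D3(BJ)/def2-TZVP//B3LYP-D3(BJ)/def2-SVP the barrier, counted from the reactant at its lowest located minimum, moves by 0.8 kcal/mol: the two values count as about the same; both barriers are in electronic energy in the gas phase. Now another functional, on the basis set of the first shift: from B3LYP-D3(BJ)/def2-SVP to M06-2X/6-31G(d)//B3LYP-D3(BJ)/def2-SVP the barrier, counted from the reactant at its lowest located minimum, rises by 1.2 kcal/mol; both barriers are in electronic energy in the gas phase. Another functional again, on the basis set of the second shift: from B3LYP-D3(BJ)/def2-SVP to ωB97M-V/def2-TZVP//B3LYP-D3(BJ)/def2-SVP the barrier, counted from the reactant at its lowest located minimum, rises by 1.2 kcal/mol; both barriers are in electronic energy in the gas phase. The final level pairs the geometry's own basis set with one more functional: from B3LYP-D3(BJ)/def2-SVP to ωB97X-D/def2-SVP//B3LYP-D3(BJ)/def2-SVP the barrier, counted from the reactant at its lowest located minimum, moves by 0.0 kcal/mol: the two values count as about the same; both barriers are in electronic energy in the gas phase.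

Now the barriers themselves, in that same order of levels, starting from the geometry's own. On the geometries optimised at B3LYP-D3(BJ)/def2-SVP, the saddle point's and those of the minima on both sides, the barrier in electronic energy above the reactant at its lowest located minimum in the gas phase comes to 23.0 kcal/mol at B3LYP-D3(BJ)/def2-SVP, 24.8 kcal/mol at B3LYP/6-31G(d), 23.8 kcal/mol at B3LYP-D3(BJ)/def2-TZVP, 24.2 kcal/mol at M06-2X/6-31G(d), 24.2 kcal/mol at ωB97M-V/def2-TZVP and 23.0 kcal/mol at ωB97X-D/def2-SVP.

Then the whole step, from the nitrile imine to the azine `C=C(C)/C(C)=N\N=C\C(C)(C)C`, level by level in that order. The series opens with a -19.8 kcal/mol reaction energy at B3LYP-D3(BJ)/def2-SVP in the gas phase, in electronic energy, between the reactant and the product, each at its lowest located minimum. The next two entries are a -20.2 kcal/mol reaction energy at B3LYP/6-31G(d)//B3LYP-D3(BJ)/def2-SVP in the gas phase, in electronic energy, between the reactant and the product, each at its lowest located minimum and a -21.3 kcal/mol reaction energy at B3LYP-D3(BJ)/def2-TZVP//B3LYP-D3(BJ)/def2-SVP in the gas phase, in electronic energy, between the reactant and the product, each at its lowest located minimum. Then come a -24.4 kcal/mol reaction energy at M06-2X/6-31G(d)//B3LYP-D3(BJ)/def2-SVP in the gas phase, in electronic energy, between the reactant and the product, each at its lowest located minimum and a -27.9 kcal/mol reaction energy at ωB97M-V/def2-TZVP//B3LYP-D3(BJ)/def2-SVP in the gas phase, in electronic energy, between the reactant and the product, each at its lowest located minimum. The series closes with a -23.9 kcal/mol reaction energy at ωB97X-D/def2-SVP//B3LYP-D3(BJ)/def2-SVP in the gas phase, in electronic energy, between the reactant and the product, each at its lowest located minimum.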